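Start with the drawing. The diene `CC[C:5]1=[CH:9][CH:7]=[CH:4]C1` is a five-membered ring. C5 carries the ethyl group, C4 at the other end of the diene carries one hydrogen, and a ring methylene joins C4 back to C5. C9 and C7 sit between them, one hydrogen each. The alkene `[CH2:2]=[C:6](C#N)C#N` has both cyano groups on C6 and two hydrogens on C2.

The fork is a question of which alkene carbon meets which end of the diene. Two bonds form on each path. On the meta path C5-C2 and C4-C6 form: `CC[C:5]1=[CH:9][CH:7]=[CH:4]C1.N#C[C:6](C#N)=[CH2:2]>>CC[C@:5]12C[C@H:4]([CH:7]=[CH:9]1)[C:6](C#N)(C#N)[CH2:2]2`. On the ortho path C5-C6 and C4-C2 form: `CC[C:5]1=[CH:9][CH:7]=[CH:4]C1.N#C[C:6](C#N)=[CH2:2]>>CC[C@@:5]12C[C@@H:4]([CH:7]=[CH:9]1)[CH2:2][C:6]2(C#N)C#N`. The remaining changes can be read off both drawings alike: C9-C7 rises to a double bond, while C5-C9, C7-C4 and C2-C6 each drop to a single bond.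

From the structures alone, what should separate the paths? The forecaster reasoned that the filled orbital of the diene and the empty orbital of the alkene would dominate. It reasoned that the ethyl group would push the largest coefficient of the diene onto C4. The forecaster expected the largest coefficient of the alkene on C2. It reasoned that the best-matched bond should join C4 to C2. The forecaster judged that the two cyano groups beside the ethyl-bearing C5 on the ortho path would count for less than this match. The forecaster expected that the ortho path would have the lower barrier by a margin that it estimated.

Energies are given in electronic energy at ωB97M-V/def2-TZVP//B3LYP-D3(BJ)/def2-SVP in the gas phase, unless something else is named, and a barrier is counted from the separated molecules. The blind forecast that the ortho path would have the lower barrier holds: the barrier in electronic energy above the separated molecules at ωB97M-V/def2-TZVP//B3LYP-D3(BJ)/def2-SVP in the gas phase on the meta path, 6.7 kcal/mol, is higher than that on the ortho path, 2.9 kcal/mol. On the size of the gap, the blind forecast of 1.5 kcal/mol for the gap by which the ortho path would lie below the other, both barriers taken in electronic energy above the separated molecules at ωB97M-V/def2-TZVP//B3LYP-D3(BJ)/def2-SVP in the gas phase, came out 2.3 kcal/mol too small.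

Next, the geometry of each transition state. The bond orders are of Wiberg's kind, in the IAO basis, at B3LYP-D3(BJ)/def2-SVP. Taking the meta path, the optimised structure has 2.01 Å for C5-C2 and 2.57 Å for C4-C6 at the meta transition state, and C5-C2 is further along than C4-C6 at the meta transition state. Turning to the ortho path, the optimised structure has 2.80 Å for C5-C6 and 2.01 Å for C4-C2 at the ortho transition state, and at the ortho transition state, C4-C2 is further along than C5-C6. On both paths the reacting atoms form a ring of six atoms.

Now the verdict on the two paths: the ortho path is favoured over the meta path, of the paths computed. In numbers, the barrier in electronic energy above the separated molecules at ωB97M-V/def2-TZVP//B3LYP-D3(BJ)/def2-SVP in the gas phase of the ortho path lies 3.8 kcal/mol below that of the meta path.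

What sets the two transition states apart? How far have the forming bonds come? Here the mean share of their change in bond order that the two forming bonds have made at the meta transition state, 35%, and that at the ortho transition state, 30%, are about the same. And how evenly are the two bonds being made? On that question, the synchronicity at the ortho transition state, 0.42, is smaller than that at the meta transition state, 0.58. As for position along the path, the transition state is early in both paths.

Turning to the product side, the reaction energy in electronic energy between the separate, relaxed molecules of the two sides at ωB97M-V/def2-TZVP//B3LYP-D3(BJ)/def2-SVP in the gas phase on the meta path, -32.3 kcal/mol, and that on the ortho path, -32.9 kcal/mol, are about the same.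

For a second pair of barriers on the same two transition states, the barrier in electronic energy above the separated molecules at B3LYP-D3(BJ)/def2-SVP in the gas phase on the ortho path, -3.8 kcal/mol, is lower than that on the meta path, 1.5 kcal/mol.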